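Bonds first, in the reaction `C[N:6](N)[CH2:5]C.N/[CH:2]=[CH:4]\N>>C[N:6](N)[C@@H:4](N)[C@@H:2](N)[CH2:5]C`: C5-C2 forms, N6-C4 forms and C5-N6 breaks. The class of this step gathers steps that start from two molecules, drawn from a public data set and recomputed alike, in each of which, as here, a carbon-carbon bond forms, a carbon-nitrogen bond forms, a carbon-nitrogen bond breaks and a carbon-carbon double bond becomes a single bond. Membership goes by the changing bonds and by which of them share an atom, not by what else the molecules bear; the largest member has 10 non-hydrogen atoms.

One molecule is a hydrazine with both carbon substituents on a single nitrogen: N6 carries a methyl group, an amino group and an ethyl group, and it has no hydrogen as drawn. The ethyl group is attached through its methylene carbon C5, which bears two hydrogens and a terminal methyl group. The partner is a substituted ethene: C2 and C4 share the double bond, each bears one amino group and one hydrogen, and the two amino groups stand cis as drawn. C4-C2 drops to a single bond. At the saddle point C5, N6, C4 and C2 form a ring of four atoms. The product is an open chain, with C2 now bearing the ethyl group and C4 now bearing N6 with its methyl and amino groups; each of these two carbons is a stereocentre as drawn.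

Barriers from the separated molecules, in electronic energy, in the gas phase, on geometries optimised at B3LYP-D3(BJ)/def2-SVP. This step's barrier reads 78.5 kcal/mol at M06-2X/def2-TZVP and 77.5 kcal/mol at ωB97M-V/def2-TZVP, a move by -1.0 kcal/mol. For that change the class's median is -0.9 kcal/mol over 217 steps computed alike; eight of ten lie between -2.0 kcal/mol and +0.2 kcal/mol; this step lies inside that span. A median move of -0.9 kcal/mol is less than the scatter around it: the allowance counts for more than the median; for a next step of this class computed alike, add the class's median to its barrier at M06-2X/def2-TZVP and allow 1.1 kcal/mol either way for the barrier at ωB97M-V/def2-TZVP: in the class itself that held for eight of ten or more of the steps. If nothing is added, this step's barrier at M06-2X/def2-TZVP is 1.0 kcal/mol off the one at ωB97M-V/def2-TZVP; the sum with the median, 77.6 kcal/mol, is 0.1 kcal/mol off, within the allowance. This step is itself among the 217 steps counted.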